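The forecaster's first thought concerned the benzene ring in this step: `[C@H]1(OC(=O)c2c1c1c3[c:1]([cH:9][c:10]([O:8][C:3]([CH:4]=[CH2:5])(C)C)cc3C)oc1cc2O)O>>C1=C(c2c3c4c(c(cc3o[c:1]2[C@@H:9]([C:10]1=[O:8])[CH2:5][CH:4]=[C:3](C)C)O)C(O[C@H]4O)=O)C`. As drawn, the step is the Claisen rearrangement of an allyl aryl ether. In the reactant O8 joins ring carbon C10 to the tertiary carbon C3, which carries two methyl groups and the vinyl unit of C4 and C5. Ring carbon C9 bears a hydrogen and lies between C10 and C1, a furan carbon bonded to oxygen. In the product C5-C9 has formed and C3-O8 has broken, O8 is a carbonyl oxygen on C10, C4-C5 has become a single bond, and C3 and C4 share a double bond.

The forecaster reasoned that this ring should make the step costly because a dienone forms there. Three features should lower that cost. The forecaster argued that the two methyl groups on C3 would stabilize the partial positive and radical character developing there and would weaken the bond to oxygen. The trisubstituted double bond between C3 and C4 should add some driving force. The oxygen on C1 should donate electron density through the ring. The forecaster judged that the furan ring would keep its conjugation in the product, and that the dienone would then cost less than in a simple phenyl ether. The forecaster concluded that the barrier should lie below that of the parent allyl aryl ether.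

The forecaster pictured a somewhat dissociative transition state. It reasoned that bond breaking should run ahead of bond making because the tertiary carbon would tolerate a stretched structure. It expected C3-O8 to be longer at the transition state than in the parent system. It expected C5-C9 to be fairly long there because bond formation should be early to central.

Behind coordinates and energies stands OrbMol v2 (a neural network potential). For all that comes next, the zero is the starting minimum, in gas-phase electronic energy.

The calculation assigns this step a barrier of 31.7 kcal/mol. The blind forecast of 30.0 kcal/mol for the barrier ended up 1.7 kcal/mol too low. The step as a whole carries a reaction energy that comes to 4.4 kcal/mol from one end of the path to the other. The barrier is that of a single starting conformer.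

Now the bonds at the transition state. The Wiberg bond orders are those of GFN2-xTB. The two drawn changes appear as a bond order of 0.33 for C5-C9 in the transition state and a bond order of 0.26 for C3-O8. Around C9 and O8 the computed values are a bond order of 1.19 for C10-C9, a bond order of 1.25 for C1-C9 and a bond order of 1.46 for O8-C10. The allyl unit has a bond order of 1.40 for C4-C3 and a bond order of 1.49 for C5-C4.

The optimised structures then give the distances, with the breaking bond as C3-O8 measuring 1.46 Å at the path's start and C3-O8 measuring 2.13 Å at the saddle point. The forecast of 2.35 Å for C3-O8 lay 0.22 Å too long. The forming bond appears as C5-C9 measuring 1.56 Å at the product end of the path and C5-C9 measuring 2.19 Å at the saddle. The guess of 2.45 Å for C5-C9 proved 0.26 Å too long. The potential imitates ωB97M-V in def2-TZVPD. The energy of the saddle point was lowered by three tenths of a kcal/mol, to match DFT on like steps.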